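What does "the barrier" of this step mean, when one saddle point can be quoted as several different numbers?

Read the drawing first: `CC(=O)O[C:6]([CH:4]=[CH2:7])=[CH2:2].C[C:8](C)=[CH:3][N+](=O)[O-]>>CC(=O)O[C:6]1=[CH:4][CH2:7][C:8](C)(C)[C@H:3]([N+](=O)[O-])[CH2:2]1`. The acetoxy group sits on C6, which stands next to C4 and C2. C8 carries two methyl groups, and C3 carries the nitro group. Two bonds form, C7-C8 and C2-C3. C4-C6 rises to a double bond, while C7-C4, C6-C2 and C8-C3 each drop to a single bond. The product carries a ring of six carbons.

As drawn, from left to right, this step is a Diels-Alder reaction.

The forecaster reasoned that an oxygen on the diene and a nitro group on the other partner should ordinarily make this step accessible. The forecaster thought that the quaternary center at C8 would raise the cost. It expected a barrier somewhat above that of the usual activated case. The forecaster argued that two pi bonds becoming two sigma bonds should release much energy. It reasoned that the new center at C8 and the lost conjugation of the nitro-bearing double bond should temper that gain.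

Now we need a common footing. Unless something else is named, an energy here is an electronic energy at ωB97M-V/def2-TZVP on geometries from B3LYP-D3(BJ)/def2-SVP in the gas phase and a barrier is counted from the separated molecules. The calculation assigns the step a barrier of 21.3 kcal/mol in electronic energy above the separated molecules at ωB97M-V/def2-TZVP//B3LYP-D3(BJ)/def2-SVP in the gas phase. As for the climb, the blind forecast of 19.0 kcal/mol for the barrier in electronic energy above the separated molecules at ωB97M-V/def2-TZVP//B3LYP-D3(BJ)/def2-SVP in the gas phase came out 2.3 kcal/mol too low.

Where does the count start? The separated molecules are one zero, and the complex of the two partners is the other. That second zero brings a barrier of 27.8 kcal/mol in electronic energy above the complex of the two partners at ωB97M-V/def2-TZVP//B3LYP-D3(BJ)/def2-SVP in the gas phase. How far apart do the two zeros lie? Counted from the complex of the two partners the barrier in electronic energy at B3LYP-D3(BJ)/def2-SVP in the gas phase is 8.8 kcal/mol higher than counted from the separated molecules. One caution: in a basis of this size each partner borrows the other's basis functions once the two are close, which lowers the complex and the transition state by a few kcal/mol against the separated molecules (basis-set superposition).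

Now keep the structures and change the method. One set of structures, the saddle point and the minima on both sides as optimised at B3LYP-D3(BJ)/def2-SVP, gives a barrier in electronic energy above the separated molecules in the gas phase of 14.0 kcal/mol at B3LYP-D3(BJ)/def2-SVP, 19.5 kcal/mol at B3LYP-D3(BJ)/def2-TZVP, 18.0 kcal/mol at M06-2X/6-311+G(d,p) and 21.3 kcal/mol at ωB97M-V/def2-TZVP. Set beside the starting point, from B3LYP-D3(BJ)/def2-SVP to B3LYP-D3(BJ)/def2-TZVP//B3LYP-D3(BJ)/def2-SVP the barrier, counted from the separated molecules, rises by 5.5 kcal/mol; both barriers are in electronic energy in the gas phase. In the same way, from B3LYP-D3(BJ)/def2-SVP to M06-2X/6-311+G(d,p)//B3LYP-D3(BJ)/def2-SVP the barrier, counted from the separated molecules, rises by 4.0 kcal/mol; both barriers are in electronic energy in the gas phase.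

Last comes the surrounding medium. At B3LYP-D3(BJ)/def2-SVP, in electronic energy, a conductor-like polarizable continuum model of toluene in place of the gas phase moves the barrier, counted from the separated molecules, by 0.9 kcal/mol: the two values count as about the same. Next, at B3LYP-D3(BJ)/def2-SVP, in electronic energy, the SMD (solvation model based on density) continuum model of toluene in place of the gas phase raises the barrier, counted from the separated molecules, by 1.4 kcal/mol. Then, at B3LYP-D3(BJ)/def2-SVP, in electronic energy, a conductor-like polarizable continuum model of acetonitrile in place of the gas phase raises the barrier, counted from the separated molecules, by 1.5 kcal/mol. Finally, at B3LYP-D3(BJ)/def2-SVP, in electronic energy, the SMD (solvation model based on density) continuum model of acetonitrile in place of the gas phase raises the barrier, counted from the separated molecules, by 1.2 kcal/mol.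

That leaves the place where the step leads. The path has a reaction energy of -32.1 kcal/mol in electronic energy between the minima at the two ends of the path at B3LYP-D3(BJ)/def2-SVP in the gas phase. The calculation reports a reaction energy of -37.1 kcal/mol in electronic energy between the minima at the two ends of the path at ωB97M-V/def2-TZVP//B3LYP-D3(BJ)/def2-SVP in the gas phase. The two sides show a reaction energy of -50.5 kcal/mol in electronic energy between the separate, relaxed molecules of the two sides at ωB97M-V/def2-TZVP//B3LYP-D3(BJ)/def2-SVP in the gas phase. The blind forecast of -35.0 kcal/mol for the reaction energy in electronic energy between the separate, relaxed molecules of the two sides at ωB97M-V/def2-TZVP//B3LYP-D3(BJ)/def2-SVP in the gas phase came out 15.5 kcal/mol too high.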